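What does this step do to its atoms, and how far apart do two kinds of calculation put its barrier?

Start with what is drawn: `CCOC(=O)[C:5](=[CH2:9])[CH2:8][O:3][S@:4](C)=O>>CCOC(=O)[C:5]([CH2:9][S@@:4](C)(=O)=[O:3])=[CH2:8]`. The reactant is an ethyl ester with its ester group on C5. C5 stands between two carbons: C9, a terminal methylene joined to it by the double bond, and C8, a methylene that bears O3. O3 links C8 to S4, and S4 carries a methyl group and a second oxygen, joined to it by a double bond.

The step drawn here, read from left to right, is a [2,3] rearrangement of an allyl sulfinate to an allyl sulfone.

Two bonds are drawn as changing outright: C8-O3 breaks, and C9-S4 forms, a new bond between the two ends of the reacting chain. C5-C8 rises to a double bond, C9-C5 drops to a single bond, and O3-S4 rises to a double bond. What is new in the product is a sulfone sulfur: S4 bears C9 and two doubly bonded oxygens, O3 among them, and C8 is now the terminal methylene on C5.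

Counted from the reactant at its lowest located minimum: electronic energies, gas phase, geometries from B3LYP-D3(BJ)/def2-SVP throughout. This step's barrier is 34.3 kcal/mol at B3LYP-D3(BJ)/def2-SVP and 32.5 kcal/mol at ωB97M-V/def2-TZVP: it moves by -1.8 kcal/mol. For that change the class's median is +0.7 kcal/mol over 38 steps computed alike; eight of ten lie between -0.4 kcal/mol and +1.3 kcal/mol; this step lies under the lower end of that span. Here the allowance outweighs the class's median move, +0.7 kcal/mol; for a next step computed alike expect the barrier at ωB97M-V/def2-TZVP within 1.1 kcal/mol of its barrier at B3LYP-D3(BJ)/def2-SVP plus the class's median: of the steps counted, eight of ten or more bear that out. On this step itself the barrier at B3LYP-D3(BJ)/def2-SVP lies 1.8 kcal/mol from the one at ωB97M-V/def2-TZVP; the median added brings it to 35.0 kcal/mol, 2.5 kcal/mol away: outside the allowance; on this step the median added makes the miss larger, not smaller. This step is not among the 38 steps counted.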